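Bonds to track in `CCC[C@H:3]([CH2:8]C)[N+:7](C)(C)[O-:6]>>CCC/[CH:3]=[CH:8]\C.C[N:7](C)[OH:6]`: H8-O6 forms, H8-C8 breaks, C3-N7 breaks. Reading the left side, N7 carries the formal plus charge, two methyl groups and O6, and O6 carries the formal minus charge. C3 holds N7 and a propyl chain. C8, its neighbour, holds a methyl group and H8. On the right side the formal charges are gone: N7 and O6 are neutral, and the former H8 is bonded to O6. C8-C3 rises to a double bond. One molecule goes in and two come out.

The step drawn here, read from left to right, is a Cope elimination.

The calculation has one saddle point for this step, optimised at B3LYP-D3(BJ)/def2-SVP along with the minima on both sides. Every other level in these notes is a single point on those structures. Open questions for later me: how high is the saddle point at the level of the geometry, what does the whole step come to in energy, and what do the other levels give for each of these? How far apart do the numbers land?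

Unless something else is named, an energy here is an electronic energy at B3LYP-D3(BJ)/def2-SVP in the gas phase and a barrier is counted from the reactant at its lowest located minimum.

Start with the level of the geometry. The calculation finds a 16.7 kcal/mol barrier in electronic energy above the reactant at its lowest located minimum at B3LYP-D3(BJ)/def2-SVP in the gas phase. Across the whole step there is a reaction energy that comes to 2.8 kcal/mol in electronic energy between the separate, relaxed molecules of the two sides at B3LYP-D3(BJ)/def2-SVP in the gas phase.

Now the single points. Next on my list is the level that keeps the basis set and swaps the functional. Its result for the saddle point is an 18.2 kcal/mol barrier in electronic energy above the reactant at its lowest located minimum at PBE0-D3(BJ)/def2-SVP//B3LYP-D3(BJ)/def2-SVP in the gas phase. The whole step comes out with a reaction energy that comes to 6.2 kcal/mol in electronic energy between the separate, relaxed molecules of the two sides at PBE0-D3(BJ)/def2-SVP//B3LYP-D3(BJ)/def2-SVP in the gas phase. In electronic energy in the gas phase, the change from B3LYP-D3(BJ)/def2-SVP to PBE0-D3(BJ)/def2-SVP//B3LYP-D3(BJ)/def2-SVP raises the barrier, counted from the reactant at its lowest located minimum, by 1.5 kcal/mol.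

Last comes the level with another functional and another basis set. Here the saddle point stands at a 27.1 kcal/mol barrier in electronic energy above the reactant at its lowest located minimum at M06-2X/6-31G(d)//B3LYP-D3(BJ)/def2-SVP in the gas phase. The whole step carries a reaction energy that comes to 8.2 kcal/mol in electronic energy between the separate, relaxed molecules of the two sides at M06-2X/6-31G(d)//B3LYP-D3(BJ)/def2-SVP in the gas phase. In electronic energy in the gas phase, the change from B3LYP-D3(BJ)/def2-SVP to M06-2X/6-31G(d)//B3LYP-D3(BJ)/def2-SVP raises the barrier, counted from the reactant at its lowest located minimum, by 10.4 kcal/mol.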